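Read from the structures, a pyridine ring stands at one end of the reacting chain and a terminal methylene at the other in `c1ccc([CH2:8]/[CH:6]=[CH:9]\[CH:2]=[CH:7]/[CH:4]=[CH2:10])nc1>>c1ccc(/[CH:8]=[CH:6]/[CH:9]=[CH:2]\[CH:7]=[CH:4]/[CH3:10])nc1`. The step drawn here, read from left to right, is a [1,7]-sigmatropic hydrogen shift. The pyridine ring is attached through the ring carbon next to its nitrogen, and that ring carbon is bonded to C8. C8 is a methylene carbon: it bears H8, a second hydrogen, the ring and C6, and it is the one saturated carbon of the seven-carbon chain. From C8 the chain runs through C6, C9, C2, C7 and C4 to C10, with double bonds drawn at C6-C9, C2-C7 and C4-C10. C6-C9 and C2-C7 are drawn cis. C6, C9, C2, C7 and C4 each bear one hydrogen, and C10 bears two. The pyridine ring at C8 is the one substituent on the chain. The atom that moves is H8, which passes from C8 to C10, the opposite end of the chain. H8-C8 breaks and H8-C10 forms. Along the chain, C8-C6, C9-C2 and C7-C4 each rise to a double bond, while C6-C9, C2-C7 and C4-C10 each drop to a single bond. The product has a new methyl group at C10, made up of H8 and the two hydrogens already there, and C8 now bears one hydrogen, the pyridine ring and a double bond to C6. The three double bonds now run from C8 to C4, joined directly to the pyridine ring; as drawn, C8-C6 is trans, and C9-C2 and C7-C4 are cis. The geometries come from B3LYP-D3(BJ)/def2-SVP; the barriers, electronic energies in the gas phase, count from the reactant at its lowest located minimum. From B3LYP-D3(BJ)/def2-SVP to ωB97M-V/def2-TZVP this step's barrier goes from 17.2 kcal/mol to 23.9 kcal/mol: by +6.7 kcal/mol. Over 151 steps of the class, computed alike, that change has a median of +6.5 kcal/mol; its middle eight tenths run from +5.7 kcal/mol to +7.3 kcal/mol: this step lies inside that span. For a next step of this class computed alike: add the class's median to the barrier at B3LYP-D3(BJ)/def2-SVP and allow for 0.8 kcal/mol: so near the sum came to the barrier at ωB97M-V/def2-TZVP in eight of ten or more of these steps. Held against this step: the sum, 23.7 kcal/mol, lies 0.2 kcal/mol from the barrier at ωB97M-V/def2-TZVP, 23.9 kcal/mol: inside the allowance.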